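`[BH3-:1][NH3+:3].C[C:8](C)=[N:4]c1ccc(Br)cc1`

Exam question: what does exchanging the 4-bromophenyl group on N4 for a pentafluorophenyl group do to the transfer of two hydrogens from `[BH3-:1][NH3+:3]` to an imine, and what differs at the transition state?

In both members the imine carbon C8 carries two methyl groups and a double bond to N4, and N4 carries the aryl ring. The partner `C[C:8](C)=[N:4]c1ccc(Br)cc1` has the 4-bromophenyl group, and `C[C:8](C)=[N:4]c1c(F)c(F)c(F)c(F)c1F` has the pentafluorophenyl group. On the other partner, H1 sits on B1 and H3 sits on N3, the same in both members. H1 moves to C8 and H3 moves to N4. So H3-N4 and H1-C8 form, H3-N3 and B1-H1 break, and C8-N4 drops to a single bond. The one change sits directly on N4, an atom that gains a bond, and one atom away from C8, which gains a bond as well.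

The forecaster reasoned that a strongly withdrawing ring would make C8 a better acceptor of the hydride and would make N4 a poorer base for the proton. The forecaster judged the hydride movement to be the more demanding part of the transfer. The forecaster concluded that the pentafluorophenyl member would have the lower barrier, and it guessed the size of the gap.

Unless something else is named, an energy here is an electronic energy at ωB97M-V/def2-TZVP on geometries from B3LYP-D3(BJ)/def2-SVP in the gas phase, and a barrier is counted from the separated molecules. On the direction: the blind forecast that the pentafluorophenyl member would have the lower barrier holds: the barrier in electronic energy above the separated molecules at ωB97M-V/def2-TZVP//B3LYP-D3(BJ)/def2-SVP in the gas phase for the pentafluorophenyl member, 11.2 kcal/mol, is lower than that for the 4-bromophenyl member, 12.4 kcal/mol. The blind forecast of 2.5 kcal/mol for the gap by which the pentafluorophenyl member would lie below the other, both barriers taken in electronic energy above the separated molecules at ωB97M-V/def2-TZVP//B3LYP-D3(BJ)/def2-SVP in the gas phase, came out 1.3 kcal/mol too large, which counts as a hit. Read from one member to the other, the barrier in electronic energy above the separated molecules at ωB97M-V/def2-TZVP//B3LYP-D3(BJ)/def2-SVP in the gas phase of the 4-bromophenyl member lies 1.2 kcal/mol above that of the pentafluorophenyl member.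

Next come the two transition states, bond by bond. The bond orders are of Wiberg's kind, in the IAO basis and the charges are IAO charges, at B3LYP-D3(BJ)/def2-SVP. The ring stands on N4, the atom that receives H3. The bonds to ask about next are H3-N4 and H3-N3. At the transition state of the 4-bromophenyl member, H3-N3 and H3-N4 are about equally far along, and at the transition state of the pentafluorophenyl member, H3-N3 and H3-N4 are about equally far along. Now the charges on the two nitrogen atoms between which H3 travels. The charge on N4 at the transition state of the 4-bromophenyl member, -0.36 e, is more positive than that at the transition state of the pentafluorophenyl member, -0.40 e, and the charge on N3 at the transition state of the 4-bromophenyl member, -0.47 e, is more negative than that at the transition state of the pentafluorophenyl member, -0.44 e.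

Then the other hydrogen: H1 travels from B1 to C8. Within this pair of bonds, at the transition state of the 4-bromophenyl member, B1-H1 and H1-C8 are about equally far along, and at the transition state of the pentafluorophenyl member, B1-H1 and H1-C8 are about equally far along. Set against the nitrogen side, at the transition state of the 4-bromophenyl member, H3-N4 and B1-H1 are about equally far along. At the transition state of the pentafluorophenyl member, H3-N4 is less advanced than B1-H1, and B1-H1 is further along than H3-N3 at the transition state of the pentafluorophenyl member. H1 itself carries a charge: the charge on H1 at the transition state of the pentafluorophenyl member, 0.04 e, is more positive than that at the transition state of the 4-bromophenyl member, 0.00 e.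

How evenly do the bonds change? The synchronicity at the transition state of the pentafluorophenyl member, 0.87, is smaller than that at the transition state of the 4-bromophenyl member, 0.94. How far along the path do the saddle points lie? The transition state is early in both members, and the two members are about the same in the mean share of their change in bond order that the four forming and breaking bonds have made, the charge on H3 and the charge on C8, all at the transition state. Where does the step end? The reaction energy in electronic energy between the separate, relaxed molecules of the two sides at ωB97M-V/def2-TZVP//B3LYP-D3(BJ)/def2-SVP in the gas phase for the pentafluorophenyl member, -28.0 kcal/mol, and that for the 4-bromophenyl member, -28.4 kcal/mol, are about the same. The pair of barriers has a second set of numbers: the barrier in electronic energy above the separated molecules at B3LYP-D3(BJ)/def2-SVP in the gas phase for the 4-bromophenyl member, 5.3 kcal/mol, is higher than that for the pentafluorophenyl member, 2.4 kcal/mol.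

One atom remains, B1, which gives up H1. The charge on B1 at the transition state of the pentafluorophenyl member, -0.18 e, is more positive than that at the transition state of the 4-bromophenyl member, -0.23 e. Does the charge on B1 go along with the barrier here?

In this pair the lower barrier in electronic energy above the separated molecules at ωB97M-V/def2-TZVP//B3LYP-D3(BJ)/def2-SVP in the gas phase goes with the less negative charge on B1 at the transition state.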